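`CC(C)/[CH:8]=[S+:1]/[O-:3].c1cc([CH:4]=[CH2:5])co1>>CC(C)[C@H:8]1[S:1][O:3][CH2:5][C@@H:4]1c1ccoc1`

`CC(C)/[CH:8]=[S+:1]/[O-:3].C1CC1[CH:4]=[CH2:5]>>CC(C)[C@@H:8]1[S:1][O:3][CH2:5][C@H:4]1C1CC1`

One class holds both reactions shown: taken from left to right as drawn, either one is a 1,3-dipolar cycloaddition of a sulfine (a thiocarbonyl oxide) to an alkene.

One group is swapped between these two drawings: the 3-furyl member has a 3-furyl group on alkene carbon C4, and the cyclopropyl member has a cyclopropyl group on that carbon. On the left-hand side of each reaction stand two molecules. One is the sulfine, the same in both: C8 carries an isopropyl group and a hydrogen and is double-bonded to S1, which bears a formal plus charge, and S1 is joined to O3, which bears a formal minus charge. The other is a monosubstituted alkene, with C4 double-bonded to the methylene end C5. On the right-hand side stands one molecule, a saturated five-membered ring running C8, S1, O3, C5, C4 and back to C8. Two bonds are new there: C8-C4 and O3-C5. C8-S1 drops to a single bond, C4-C5 drops to a single bond, and the formal charges on S1 and O3 are gone. The changed group sits directly on C4, an atom whose bonds change: on the left it is on an alkene carbon, on the right on the ring carbon between C5 and C8.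

What is compared throughout is the electronic reaction energy at B3LYP-D3(BJ)/def2-SVP; one definition serves both members: right-hand side less left-hand side, taken between the separate, relaxed molecules of the two sides; the structures of reactants and products were optimised once, in the gas phase, and both media use them; two reaction energies within 1.0 kcal/mol of each other are too close to call; otherwise the more negative one is named as the lower.

The reaction energies in the gas phase are -41.6 kcal/mol (the 3-furyl member) and -43.5 kcal/mol (the cyclopropyl member): a difference of 1.9 kcal/mol, and the cyclopropyl member lies lower.

In a conductor-like polarizable continuum model of acetonitrile, -37.9 kcal/mol is computed as the reaction energy of the 3-furyl member, -40.1 kcal/mol as that of the cyclopropyl member: a difference of 2.2 kcal/mol, and the cyclopropyl member lies lower.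

The difference, the cyclopropyl member's reaction energy less the 3-furyl member's, is itself a reaction energy: that of a formal exchange, the cyclopropyl member's reaction run forwards and the 3-furyl member's run backwards.

The step from the gas phase to the conductor-like model of acetonitrile changes the reaction energy of the 3-furyl member by +3.7 kcal/mol and that of the cyclopropyl member by +3.4 kcal/mol; with its sign, the difference is -1.9 kcal/mol before and -2.2 kcal/mol after the change, 0.3 kcal/mol apart.

Within the class (480 counted pairs from 376 reactions), the median shift of a reaction energy is 3.4 kcal/mol in size, the median change of a difference 0.6 kcal/mol; eight in ten differences change by 1.1 kcal/mol or less; ranking is possible in the gas phase for 374 pairs: in the conductor-like model of acetonitrile the ranking comes out the same in 338, opposite in none, too close to call in 36; that count includes this pair.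

Given a further pair from this class, take the difference as it stands in the gas phase and use that value in the conductor-like model of acetonitrile: eight pairs out of ten stay within 1.1 kcal/mol; the ranking is kept in 338 of 374 ranked pairs; the 0.6 kcal/mol of a difference compares with 3.4 kcal/mol for a reaction energy on its own: at least double; agreement between the two settings is counted; the accuracy of the continuum model is a separate matter.

Carried over unchanged, this pair's difference would be off by 0.3 kcal/mol, within the 1.1 kcal/mol allowed; the ranking is the same both times: the cyclopropyl member lies lower in the gas phase and in the conductor-like model of acetonitrile.

How often such an estimate holds was counted on some computed cases of the class; for further cases it may hold less often.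

The def2-SVP basis is too small for the bonds of oxidised sulfur. With the geometries unchanged, a better level, ωB97M-V/def2-TZVP, gives gas-phase reaction energies of -33.2 kcal/mol for the 3-furyl member and -35.2 kcal/mol for the cyclopropyl member.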